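How high is the barrier in this step, and how much does the number differ from level to level?

Let us begin with the drawing, `CN1[CH2:4][C:6](c2ccco2)=[C:7](C)[CH2:1]1>>Cn1[cH:4][c:6](-c2ccco2)[c:7](C)[cH:1]1.[H][H]`, and read the ring atom by atom. The ring nitrogen carries a methyl group and is bonded to C4 and C1, two methylene carbons. C4 is bonded to C6, which bears the furan ring. C1 is bonded to C7, which bears a methyl group. C6 and C7 are joined by the one double bond of the ring as drawn.

Now compare the two sides. H4 sits on C4 and H1 sits on C1. H4-C4 and C1-H1 break, and H4-H1 forms. Written with alternating bonds, the product ring has C4-C6 and C7-C1 with double-bond character, and C6-C7 drops to a single bond. The step drawn here, read from left to right, is a loss of dihydrogen from a five-membered ring (a 1,4-elimination across the ring).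

The saddle point and the minima on both sides were optimised at B3LYP-D3(BJ)/def2-SVP, and every other level here is a single point on those geometries. That leaves some open questions. How high is the saddle point at the geometry's own level? What does each other level give on those geometries? What are the reaction energies? And how far does each barrier stand from the first one?

What follows is electronic energy at B3LYP-D3(BJ)/def2-SVP in the gas phase wherever nothing else is named, with each barrier counted from the reactant at its lowest located minimum. For this step the calculation finds a barrier above the reactant at its lowest located minimum, in electronic energy at B3LYP-D3(BJ)/def2-SVP in the gas phase that comes to 47.1 kcal/mol.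

Let us keep the basis set and take another functional: that single point yields a barrier above the reactant at its lowest located minimum, in electronic energy at PBE0-D3(BJ)/def2-SVP//B3LYP-D3(BJ)/def2-SVP in the gas phase that comes to 46.3 kcal/mol. Two further levels share one functional and use two basis sets. With the first of these basis sets, the saddle point stands at a barrier above the reactant at its lowest located minimum, in electronic energy at M06-2X/6-31G(d)//B3LYP-D3(BJ)/def2-SVP in the gas phase that comes to 51.6 kcal/mol. With the second, it stands at a barrier above the reactant at its lowest located minimum, in electronic energy at M06-2X/def2-TZVP//B3LYP-D3(BJ)/def2-SVP in the gas phase that comes to 50.3 kcal/mol. The remaining level returns a barrier above the reactant at its lowest located minimum, in electronic energy at ωB97M-V/def2-TZVP//B3LYP-D3(BJ)/def2-SVP in the gas phase that comes to 49.3 kcal/mol.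

Now the reaction energies, taken in the same order. The geometry's own level gives a 6.7 kcal/mol reaction energy between the separate, relaxed molecules of the two sides, in electronic energy at B3LYP-D3(BJ)/def2-SVP in the gas phase. Next comes a 9.8 kcal/mol reaction energy between the separate, relaxed molecules of the two sides, in electronic energy at PBE0-D3(BJ)/def2-SVP//B3LYP-D3(BJ)/def2-SVP in the gas phase. The following entry is a 9.4 kcal/mol reaction energy between the separate, relaxed molecules of the two sides, in electronic energy at M06-2X/6-31G(d)//B3LYP-D3(BJ)/def2-SVP in the gas phase. After it stands a 5.9 kcal/mol reaction energy between the separate, relaxed molecules of the two sides, in electronic energy at M06-2X/def2-TZVP//B3LYP-D3(BJ)/def2-SVP in the gas phase. The closing entry is an 8.0 kcal/mol reaction energy between the separate, relaxed molecules of the two sides, in electronic energy at ωB97M-V/def2-TZVP//B3LYP-D3(BJ)/def2-SVP in the gas phase.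

That leaves the distance of each barrier from the geometry's own level. Starting with the level that keeps the basis set, in electronic energy in the gas phase, the change from B3LYP-D3(BJ)/def2-SVP to PBE0-D3(BJ)/def2-SVP//B3LYP-D3(BJ)/def2-SVP moves the barrier, counted from the reactant at its lowest located minimum, by 0.8 kcal/mol, which counts as about the same. For the next level, in electronic energy in the gas phase, the change from B3LYP-D3(BJ)/def2-SVP to M06-2X/6-31G(d)//B3LYP-D3(BJ)/def2-SVP raises the barrier, counted from the reactant at its lowest located minimum, by 4.5 kcal/mol. Moving to the second basis set, in electronic energy in the gas phase, the change from B3LYP-D3(BJ)/def2-SVP to M06-2X/def2-TZVP//B3LYP-D3(BJ)/def2-SVP raises the barrier, counted from the reactant at its lowest located minimum, by 3.2 kcal/mol. Finally, in electronic energy in the gas phase, the change from B3LYP-D3(BJ)/def2-SVP to ωB97M-V/def2-TZVP//B3LYP-D3(BJ)/def2-SVP raises the barrier, counted from the reactant at its lowest located minimum, by 2.2 kcal/mol.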